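The forecaster had the drawn structures, the list of bonds that change, the level, the medium and the question before it. It had no energy, no length and no charge from the calculation. Partner A is `C[CH:1]=[C:9]=O`, which bears C1 and C9, and partner B is `CC(C)(C)OC[CH:7]=[O:8]`, which bears C7 and O8. C1 bears a methyl group, and C7 bears the tert-butoxymethyl group. C1-C7 and C9-O8 form, while C1-C9 and C7-O8 each drop to a single bond. The drawn product is a lactone with a four-membered ring.

How should the two molecules meet? The forecaster reasoned that C9, the central carbon of the ketene, would be the electrophilic site. It reasoned that O8 would be the nucleophilic end of the carbonyl. The forecaster expected C1 to pair with the electrophilic C7 in the same concerted event. It expected C9-O8 to be the closer contact at the transition state, and it expected C1-C7 to stay long.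

How high should the climb be? The forecaster judged the tert-butoxymethyl group to be a saturated group with no activating effect (probably a mistake, as the ether oxygen makes the carbonyl carbon more electrophilic by induction), and on that premise it expected the aldehyde to behave as a simple aliphatic one. It expected a barrier in the range of an uncatalysed cycloaddition of this kind in the gas phase. It reasoned that closing a four-membered ring would add to the cost.

What should the transition state look like? The forecaster reasoned that one forming bond would be largely made while the other would remain incomplete. It concluded from the motion of the heavy atoms toward the ring that the transition state should be central.

How many stages does the calculation find? The path has a single stage.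

Where does the carbon-carbon bond stand? The optimised structures have C1-C7 measuring 1.54 Å at the product end of the path and C1-C7 measuring 2.44 Å at the transition state. The forecast of 2.30 Å for C1-C7 was 0.14 Å too short, which counts as a hit.

The carbon-oxygen bond is the next question. Here the optimised geometries show C9-O8 measuring 1.37 Å at the product end of the path and C9-O8 measuring 1.64 Å at the transition state. The forecast of 1.80 Å for C9-O8 was 0.16 Å too long.

Bond orders are Wiberg bond orders in the IAO basis and charges are IAO charges, at B3LYP-D3(BJ)/def2-SVP. How far have the changing bonds come at the saddle point? The new ring bonds appear as C1-C7 with a bond order of 0.31 at the transition state and C9-O8 with a bond order of 0.58. The two bonds drawn double in the partners appear as C1-C9 with a bond order of 1.36 and C7-O8 with a bond order of 1.40. C1-C7 has covered 32% of the way to its product bond order, and C9-O8 has covered 54% of the way to its product bond order. On average the two forming bonds stand at 43% of their change in bond order, with a synchronicity of 0.74 at the transition state. Regarding the overall look of the saddle point, the blind forecast that the transition state would be central holds: the transition state is central.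

Has charge passed between the two molecules on the way there? Partner A has taken up 0.09 e of charge at the transition state, and partner B has given up 0.09 e of charge at the transition state.

Energies come next. Unless something else is named, an energy here is an enthalpy at ωB97M-V/def2-TZVP on geometries from B3LYP-D3(BJ)/def2-SVP in the gas phase, and a barrier is counted from the complex of the two partners.

Which pairing of frontier orbitals has the narrower gap? The gap from the HOMO of partner A to the LUMO of partner B at B3LYP-D3(BJ)/def2-SVP, 5.4 eV, is smaller than the gap from the HOMO of partner B to the LUMO of partner A at B3LYP-D3(BJ)/def2-SVP, 5.8 eV.

What does it cost to bend the two partners into their saddle-point shapes? The electronic distortion energy of partner A at B3LYP-D3(BJ)/def2-SVP in the gas phase, 24.4 kcal/mol, is larger than that of partner B, 6.2 kcal/mol. Set against that cost stands an electronic interaction energy of -12.0 kcal/mol between the two distorted partners at the transition state at B3LYP-D3(BJ)/def2-SVP in the gas phase.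

What does the whole step release? Across the path the calculation arrives at a reaction energy of -28.7 kcal/mol in enthalpy between the minima at the two ends of the path at ωB97M-V/def2-TZVP//B3LYP-D3(BJ)/def2-SVP in the gas phase.

How high is the pass itself? With the saddle point and the minima on both sides kept as optimised at B3LYP-D3(BJ)/def2-SVP, the barrier in enthalpy above the complex of the two partners in the gas phase comes to 24.5 kcal/mol at B3LYP-D3(BJ)/def2-SVP, 27.5 kcal/mol at M06-2X/6-31G(d), 27.0 kcal/mol at ωB97X-D/def2-SVP, 27.8 kcal/mol at ωB97X-D/def2-TZVP and 27.5 kcal/mol at ωB97M-V/def2-TZVP. The blind forecast of 28.0 kcal/mol for the barrier in enthalpy above the complex of the two partners at ωB97M-V/def2-TZVP//B3LYP-D3(BJ)/def2-SVP in the gas phase was 0.5 kcal/mol too high, which counts as a hit.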